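The question: for the step `COC(=O)C[C:8]#[N+:7][S-:4].CC(C)(C)[C:6]#[CH:2]>>COC(=O)C[c:8]1[n:7][s:4][cH:2][c:6]1C(C)(C)C`, how high is the barrier, and what does the transition state look like?

The forecaster saw the structures, the bonds that change, the level, the medium and what was asked, and it saw no number from the calculation. The step drawn here, read from left to right, is a 1,3-dipolar cycloaddition of a nitrile sulfide to an alkyne. Partner A is `COC(=O)C[C:8]#[N+:7][S-:4]`, which bears S4, N7 and C8, and partner B is `[CH:2]#[C:6]C(C)(C)C`, which bears C2 and C6.

Start with what the drawing itself offers. In partner A, C8 carries the methylene arm with the ester group and is triple-bonded to N7, and N7 is joined to S4. N7 has a formal positive charge and S4 a formal negative one. In partner B, C6 carries the tert-butyl group, and C2 is the terminal carbon with its hydrogen. Two bonds form: C8-C6 and S4-C2. The drawn product has a five-membered ring with sulfur, nitrogen and three carbons in it. The ester arm and the tert-butyl group end up on the neighbouring ring carbons C8 and C6.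

From these structures the forecaster built its picture of the saddle point. The forecaster judged partner A to be fragile and high in energy. An early transition state should therefore come with both new bonds still long. The forecaster thought C8 would be the more electrophilic end of partner A and would approach the substituted carbon C6. The forecaster expected C8-C6 to be the shorter contact at the transition state. S4-C2 should be the longer one, and the forecaster reasoned that the size of sulfur would add to that length. The forecaster reasoned that the electronic cost of the addition should be small and that bringing two molecules together should cost entropy. Both terms would go into its estimate of the free-energy barrier.

Now the calculation, beginning with the saddle point itself. It has a single imaginary frequency of 346i cm-1, and the path runs in one stage. Of the stretching of the two forming bonds in the imaginary mode, C8-C6 makes up 71%.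

For the bond between the two carbons, the calculation has C8-C6 at 1.45 Å at the product end of the path and C8-C6 at 2.44 Å at the transition state. The forecast of 2.25 Å for C8-C6 was 0.19 Å too short.

The sulfur side of the new ring comes with S4-C2 at 1.72 Å at the product end of the path and S4-C2 at 2.65 Å at the transition state. The forecast of 2.55 Å for S4-C2 was 0.10 Å too short, which counts as a hit.

Distances alone leave open how much bonding exists at this point, and a second measure helps. In what follows, by bond order is meant the Wiberg bond order in the IAO basis, by charge the IAO charge, at B3LYP-D3(BJ)/def2-SVP. The optimised structure has a bond order of 0.22 for C8-C6 at the transition state and a bond order of 0.25 for S4-C2. The multiple bonds of the two partners stand at a bond order of 2.61 for C6-C2 and a bond order of 2.20 for C8-N7. Set against the whole way from start to finish, C8-C6 has made 18% of its change in bond order, and S4-C2 has made 21% of its change in bond order. The two forming bonds have made 19% of their change in bond order on average, and at the transition state, S4-C2 and C8-C6 are about equally far along. As for where the saddle point lies on the path, the blind forecast that the transition state would be early holds: the saddle point is early.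

What passes between the two molecules at this point? Here partner A has given up 0.04 e of charge at the transition state, and partner B has taken up 0.04 e of charge at the transition state.

The next question is the energy needed to reach this structure. Unless something else is named, an energy here is a free energy (low modes after Grimme, 1 M) at ωB97M-V/def2-TZVP on geometries from B3LYP-D3(BJ)/def2-SVP in the gas phase, and a barrier is counted from the separated molecules. The purely electronic account comes before the free energy, and it splits the cost between the partners and their contact. The 13.2 kcal/mol of electronic energy to distort partner A, the 12.6 kcal/mol of electronic energy to distort partner B and the electronic interaction energy of -15.5 kcal/mol between them add up to the barrier of 10.3 kcal/mol in electronic energy above the separated molecules at B3LYP-D3(BJ)/def2-SVP in the gas phase. The electronic distortion energy of partner A at B3LYP-D3(BJ)/def2-SVP in the gas phase, 13.2 kcal/mol, and that of partner B, 12.6 kcal/mol, are about the same.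

Continuum surroundings enter next. Going from the gas phase to a conductor-like polarizable continuum model of toluene at B3LYP-D3(BJ)/def2-SVP, in electronic energy, raises the barrier, counted from the separated molecules, by 1.8 kcal/mol. With the other solvent, going from the gas phase to a conductor-like polarizable continuum model of acetonitrile at B3LYP-D3(BJ)/def2-SVP, in electronic energy, raises the barrier, counted from the separated molecules, by 3.5 kcal/mol.

The whole step, from the separated partners to the ring, comes to a -68.4 kcal/mol reaction energy in free energy (low modes after Grimme, 1 M) between the separate, relaxed molecules of the two sides at ωB97M-V/def2-TZVP//B3LYP-D3(BJ)/def2-SVP in the gas phase.

That leaves the free-energy barrier, the number the question asked for, and the calculation offers it across several functionals. With the saddle point and the minima on both sides kept as optimised at B3LYP-D3(BJ)/def2-SVP, the barrier in free energy (low modes after Grimme, 1 M) above the separated molecules in the gas phase comes to 22.7 kcal/mol at B3LYP-D3(BJ)/def2-SVP, 28.4 kcal/mol at M06-2X/6-311+G(d,p), 27.6 kcal/mol at M06-2X/6-31G(d), 24.8 kcal/mol at PBE0-D3(BJ)/def2-TZVP and 27.2 kcal/mol at ωB97M-V/def2-TZVP. The blind forecast of 27.0 kcal/mol for the barrier in free energy (low modes after Grimme, 1 M) above the separated molecules at ωB97M-V/def2-TZVP//B3LYP-D3(BJ)/def2-SVP in the gas phase was 0.2 kcal/mol too low, which counts as a hit.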